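`COC(=O)[C:3](C)=[N+:6]=[N-:1].COC(=O)C[C:9]#[CH:2]`

Trust a drawing only as far as its atoms can be counted. C3-C9 and N1-C2 are the two bonds that have to be made, and this is the reaction that claims them: `COC(=O)[C:3](C)=[N+:6]=[N-:1].COC(=O)C[C:9]#[CH:2]>>COC(=O)C[C:9]1=[CH:2][N:1]=[N:6][C@:3]1(C)C(=O)OC`. The step drawn here, read from left to right, is a 1,3-dipolar cycloaddition of a diazo compound to an alkyne.

Take the left side atom by atom. In `COC(=O)[C:3](C)=[N+:6]=[N-:1]` the carbon C3 carries a methyl group and an ester group and is drawn double to N6, which is drawn double to the end nitrogen N1. N6 bears the formal plus charge, N1 the formal minus charge. In `COC(=O)C[C:9]#[CH:2]` the carbon C9 carries a methylene group that leads on to a second ester group, and C9 is drawn triple to C2, the alkyne end with its one hydrogen. The labels settle the pairing: C3 goes to C9, and N1 goes to C2.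

Now the right side, checked the same way. The drawn product `COC(=O)C[C:9]1=[CH:2][N:1]=[N:6][C@:3]1(C)C(=O)OC` has a ring of five atoms and no formal charges. C3-N6 drops to a single bond. C9-C2 is drawn triple on the left and double on the right, and N6-N1 is drawn double on both sides. C3 now holds four different groups.

Two drawn ends leave the way between them open, and any number on that way needs its terms fixed. For energies, unless the sentence names something else, read every energy as electronic energy at B3LYP-D3(BJ)/def2-SVP in the gas phase and every barrier as measured from the complex of the two partners. For the bonds, charges are IAO charges and bond orders are Wiberg bond orders in the IAO basis. The path has a single stage.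

Where does the transition state lie? The transition state lies at 34% of the stretch of the path in which the bonds change. The pairs to inspect there are C3 with C9 and N1 with C2. 34% into the stretch of the path in which the bonds change, the electronic energy at B3LYP-D3(BJ)/def2-SVP in the gas phase stands at 21.4 kcal/mol above the complex of the two partners; C3-C9 is 2.30 Å long (bond order 0.29), N1-C2 is 2.17 Å long (0.32).

How high is the barrier there? The calculation gives a 21.4 kcal/mol barrier at B3LYP-D3(BJ)/def2-SVP in the gas phase, in electronic energy, above the complex of the two partners. Beside it stands a 23.7 kcal/mol barrier at ωB97M-V/def2-TZVP//B3LYP-D3(BJ)/def2-SVP in the gas phase, in electronic energy, above the complex of the two partners.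

Is that transition state early or late? Early or late is judged here by the bond orders: on average the two forming bonds have come 29% of their way at the transition state (early under 40%, late over 60%), which makes it early; the place on the way, in per cent of the stretch, is a second measure.

On the far side of the barrier, C3-C9 and N1-C2 are the bonds to inspect once more. 98% into the stretch of the path in which the bonds change, the electronic energy at B3LYP-D3(BJ)/def2-SVP in the gas phase stands at 31.6 kcal/mol below the complex of the two partners; C3-C9 is 1.60 Å long (bond order 0.93), N1-C2 is 1.53 Å long (1.02). From the point at 98% of that stretch the energy has 7.8 kcal/mol yet to fall to the minimum at the product end of the path. The calculation finds a -39.4 kcal/mol reaction energy at B3LYP-D3(BJ)/def2-SVP in the gas phase, in electronic energy, between the minima at the two ends of the path.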